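`C/[N:9]=[C:5](\c1ccc([N+](=O)[O-])cc1)[O:2][C:8](C)=O`

The forecaster thought of an acyl shift: the acetyl carbon C8 should leave the oxygen O2 and attach to the nitrogen N9. The drawn reactant is `C/[N:9]=[C:5](/[O:2][C:8](C)=O)c1ccc([N+](=O)[O-])cc1`, with the acetyl group on O2. The drawn product is `C[C:8](=O)[N:9](C)[C:5](=[O:2])c1ccc([N+](=O)[O-])cc1`, with that acetyl group on N9. The methyl group stays on N9 and the nitrophenyl group stays on C5 on both sides. One bond forms and one breaks: N9-C8 forms and O2-C8 breaks. As drawn, C5-O2 rises to a double bond and C5-N9 drops to a single bond.

What would such a shift cost? The forecaster reasoned that the lone pair of N9 would attack C8 while the O2-C8 bond stretched. The forecaster argued that the short chain of N9, C5, O2 and C8 would force the transfer through a cyclic transition state. It judged that this passage would be costly even with a product more stable than the reactant. The methyl group on N9 should help the attack, and the nitrophenyl group on C5 should weaken N9 as a nucleophile. That group might also help O2 depart. The forecaster mistook the acetyl carbon C8 for an ordinary ester carbonyl carbon, but in this O-acyl imidate it is an activated, anhydride-like one. The forecaster concluded that the barrier would come from the balance of this cost against the drive toward the product.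

What would the transition state look like? The forecaster expected both partial bonds to be long and of comparable length at that point. It expected N9-C8 to be somewhat longer than O2-C8. The forecaster concluded that the transition state would stand midway between reactant and product in its reorganization of bonds.

What does the step cost in the calculation? Unless something else is named, an energy here is a free energy (harmonic, 1 M) at ωB97M-V/def2-TZVP on geometries from B3LYP-D3(BJ)/def2-SVP in the gas phase, and a barrier is counted from the reactant at its lowest located minimum. The balance of the whole step is a reaction energy in free energy (harmonic, 1 M) between the separate, relaxed molecules of the two sides at ωB97M-V/def2-TZVP//B3LYP-D3(BJ)/def2-SVP in the gas phase that comes to -12.8 kcal/mol. On the way to the product stands a 22.1 kcal/mol barrier in free energy (harmonic, 1 M) above the reactant at its lowest located minimum at ωB97M-V/def2-TZVP//B3LYP-D3(BJ)/def2-SVP in the gas phase. The blind forecast of 29.0 kcal/mol for the barrier in free energy (harmonic, 1 M) above the reactant at its lowest located minimum at ωB97M-V/def2-TZVP//B3LYP-D3(BJ)/def2-SVP in the gas phase came out 6.9 kcal/mol too high.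

Is the point at the top of that climb a true saddle point? The optimised structure there has a single imaginary frequency of 360i cm-1. How do the two bonds share the motion along that mode? N9-C8 makes up 44% of the stretching of the two forming and breaking bonds in the imaginary mode, and O2-C8 makes up 56% of the stretching of the two forming and breaking bonds in the imaginary mode.

How long are the two partial bonds? The carbon-oxygen bond on its way out has O2-C8 at 1.39 Å at the reactant end of the path and O2-C8 at 1.77 Å at the transition state. The forecast of 1.82 Å for O2-C8 came out 0.05 Å too long, which counts as a hit. The new carbon-nitrogen bond has N9-C8 at 1.42 Å at the product end of the path and N9-C8 at 1.91 Å at the transition state. The forecast of 1.92 Å for N9-C8 came out 0.01 Å too long, which counts as a hit.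

By bond order is meant the Wiberg bond order in the IAO basis, by charge the IAO charge, at B3LYP-D3(BJ)/def2-SVP. How far has the reorganization come at the saddle point? The two bonds in transfer show an N9-C8 bond order of 0.41 at the transition state and an O2-C8 bond order of 0.47. Within the chain, the optimised structure also has a C5-O2 bond order of 1.28 and a C5-N9 bond order of 1.55. Put as progress, N9-C8 has made 38% of its change in bond order, and O2-C8 has made 52% of its change in bond order. Over the pair, the two forming and breaking bonds have made 45% of their change in bond order on average. The blind forecast that the transition state would be central holds: this is a central transition state.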